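A: Start with what is drawn. The reactant `N[c:1]1[n:6][nH][c:7](N)[c:9]1N` is a ring of five atoms: C1, C9 and C7 are its carbons, and each of them bears an amino group. N6 is the ring nitrogen bonded to C1, and next to it sits the ring nitrogen that carries a hydrogen, which in turn is bonded to C7.

B: So N6 and C7 are both neighbours of that nitrogen, yet unbonded to each other.

A: Yes, and that is where the step acts. In the product `N[C:1]1=[C:9](N)[C:7]2(N)N[N:6]12` C7-N6 forms, so a small ring of C7, N6 and the hydrogen-bearing nitrogen is closed, fused to a ring of C1, C9, C7 and N6.

B: And C7 then holds four single bonds: to its amino group, to C9 and to both ring nitrogens. At the saddle point, which atoms are in play?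

A: There the reacting atoms C7 and N6 form a ring of three atoms with the bridging nitrogen. The saddle point and the minima on both sides of it were optimised at B3LYP-D3(BJ)/def2-SVP; every other level enters as a single point on those geometries.

B: Then my questions are these. How high is the barrier at the level of the geometries? What do the other levels give for it, and how much does the number move from one to the next? Before any energy, state your convention.

A: The convention is this: what follows is electronic energy at B3LYP-D3(BJ)/def2-SVP in the gas phase wherever nothing else is named, with each barrier counted from the minimum at the reactant end of the path. As for the barriers, with the saddle point and the minima on both sides kept as optimised at B3LYP-D3(BJ)/def2-SVP, the barrier in electronic energy above the minimum at the reactant end of the path in the gas phase comes to 83.7 kcal/mol at B3LYP-D3(BJ)/def2-SVP, 82.9 kcal/mol at B3LYP/def2-SVP, 81.4 kcal/mol at M06-2X/def2-TZVP and 79.7 kcal/mol at ωB97M-V/def2-TZVP.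

B: The leading two levels in that row differ in the dispersion term alone. What does it do to the climb?

A: On that point, at B3LYP-D3(BJ)/def2-SVP, in electronic energy, the D3(BJ) dispersion term moves the barrier, counted from the minimum at the reactant end of the path, by 0.7 kcal/mol, which counts as about the same.

B: Now the two levels with the other basis set, each set against the level of the geometries and in the same order.

A: For the former of them, in electronic energy in the gas phase, the change from B3LYP-D3(BJ)/def2-SVP to M06-2X/def2-TZVP//B3LYP-D3(BJ)/def2-SVP lowers the barrier, counted from the minimum at the reactant end of the path, by 2.3 kcal/mol.

B: And the remaining one?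

A: For this level, in electronic energy in the gas phase, the change from B3LYP-D3(BJ)/def2-SVP to ωB97M-V/def2-TZVP//B3LYP-D3(BJ)/def2-SVP lowers the barrier, counted from the minimum at the reactant end of the path, by 4.0 kcal/mol.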